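The forecaster saw the two structures, the bonds that change, the level and the medium. Every number of the calculation stayed hidden from it.

As drawn, from left to right, this step is a [2+2] cycloaddition of two ketenes to a 4-alkylidene beta-lactone (the diketene type).

Partner A is `C[C:8](Cl)=[C:4]=O`, which bears C4 and C8, and partner B is `CC(F)=[C:3]=[O:7]`, which bears C3 and O7. C8 bears a methyl group and a chlorine, and the carbon next to C3 bears a methyl group and a fluorine. Two bonds form, C8-C3 and C4-O7. C8-C4 drops to a single bond, and so does C3-O7. The product carries a four-membered ring with an exocyclic double bond.

Which new bond should run ahead? The forecaster reasoned that C8 would act as the nucleophilic end and attack C3. The forecaster expected the fluorine to make C3 more electrophilic and O7 a weaker donor. It reasoned that O7 would swing in to C4 only later. The forecaster concluded that C8-C3 would be considerably shorter than C4-O7 at the transition state.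

What would the climb cost? The forecaster argued that halogens would make both ketenes more stable, which should raise the barrier above that of simple ketene dimerization, but the premise is mistaken: fluorine and chlorine make a ketene less stable.

What would the saddle point look like? The forecaster pictured the carbon-carbon bond well formed and the carbon-oxygen bond still long. It concluded that the transition state would be central, between early and late.

Now the height of the climb. What follows is electronic energy at ωB97M-V/def2-TZVP on geometries from B3LYP-D3(BJ)/def2-SVP in the gas phase wherever nothing else is named, with each barrier counted from the separated molecules. On the geometries optimised at B3LYP-D3(BJ)/def2-SVP, the saddle point's and those of the minima on both sides, the barrier in electronic energy above the separated molecules in the gas phase comes to 12.0 kcal/mol at B3LYP-D3(BJ)/def2-SVP, 10.3 kcal/mol at PBE0-D3(BJ)/def2-SVP, 16.5 kcal/mol at ωB97X-D/6-311+G(d,p), 17.7 kcal/mol at ωB97X-D/def2-TZVP and 15.2 kcal/mol at ωB97M-V/def2-TZVP. The blind forecast of 29.0 kcal/mol for the barrier in electronic energy above the separated molecules at ωB97M-V/def2-TZVP//B3LYP-D3(BJ)/def2-SVP in the gas phase lies 13.8 kcal/mol over the calculated value.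

What does the climb ask of each partner? The electronic distortion energy of partner A at B3LYP-D3(BJ)/def2-SVP in the gas phase, 11.2 kcal/mol, is smaller than that of partner B, 18.7 kcal/mol. Against that distortion stands an electronic interaction energy of -17.9 kcal/mol between the two distorted partners at the transition state at B3LYP-D3(BJ)/def2-SVP in the gas phase. For the step from end to end, the calculation has a -47.4 kcal/mol reaction energy in electronic energy between the separate, relaxed molecules of the two sides at ωB97M-V/def2-TZVP//B3LYP-D3(BJ)/def2-SVP in the gas phase.

Where do the two new bonds stand at the saddle point? The optimised structure has a C8-C3 distance of 1.95 Å at the transition state. The forecast of 2.05 Å for C8-C3 is 0.10 Å longer than the calculated value and counts as a hit. The ring's other new link comes with a C4-O7 distance of 2.44 Å. The forecast of 2.40 Å for C4-O7 is 0.04 Å shorter than the calculated value and counts as a hit. The path closes with a C8-C3 distance of 1.51 Å at the product end of the path and a C4-O7 distance of 1.38 Å.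

Has charge moved between the partners on the way up? Charges are IAO charges and bond orders are Wiberg bond orders in the IAO basis, at B3LYP-D3(BJ)/def2-SVP. Partner A has given up 0.32 e of charge at the transition state, and partner B has taken up 0.32 e of charge at the transition state. Within partner B, the path starts from a charge of -0.27 e on O7 at the reactant end of the path and reaches a charge of -0.45 e on O7 at the transition state. Its neighbour goes from a charge of 0.37 e on C3 at the reactant end of the path to a charge of 0.25 e on C3 at the transition state.

How far has the bonding come at the saddle point? The new links carry a C8-C3 bond order of 0.43 and a C4-O7 bond order of 0.10. The two drawn double bonds show a C8-C4 bond order of 1.29 and a C3-O7 bond order of 1.60. C8-C3 has covered 43% of the way to its product bond order, and C4-O7 has covered 10% of the way to its product bond order. The two forming bonds have made 26% of their change in bond order on average. The blind forecast that the transition state would be central does not hold: this is an early transition state.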